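`O=[C:1]1[CH2:6][CH:3]=[CH:9][C@@H:4](c2c(F)c(F)c(F)c(F)c2F)[O:5]1`

Groups at the reacting atoms, as drawn: C4 carries the pentafluorophenyl ring, one hydrogen and the ring oxygen O5, and its remaining neighbour is the alkene carbon C9; C6 is a methylene lying between the alkene carbon C3 and the carbonyl carbon C1, and C1 also carries O5 and the exocyclic oxygen. The step as drawn: `O=[C:1]1[CH2:6][CH:3]=[CH:9][C@@H:4](c2c(F)c(F)c(F)c(F)c2F)[O:5]1>>O=[C:1]=[O:5].Fc1c(F)c(F)c(/[CH:4]=[CH:9]/[CH:3]=[CH2:6])c(F)c1F`. As drawn, from left to right, this step is a retro-hetero-Diels-Alder loss of carbon dioxide from a 3,6-dihydro-2-pyranone to a diene.

Left side: one molecule, a six-membered cyclic ester with one ring alkene. Right side: two molecules. One is carbon dioxide, built from C1, O5 and the exocyclic oxygen. The other is an open-chain diene running C4, C9, C3, C6, with the aryl ring at one terminus and a methylene end at the other.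

Two bonds break. C6-C1 is lost, which parts the carbonyl carbon from the methylene carbon. C4-O5 is lost, which parts the ring oxygen from the aryl-bearing carbon. No pair of atoms that starts unbonded is bonded on the product side; what is new lies in the bond orders. O5-C1 rises to a double bond. C6-C3 rises to a double bond, and C9-C4 rises to a double bond. C3-C9 drops to a single bond, and the old ring alkene becomes the link between the two double bonds of the diene. C4 is drawn as a stereocentre on the left; on the right it is an alkene carbon, and its double bond to C9 is drawn trans, with the aryl ring and C3 on opposite sides.

A reaction energy is the difference between the separate, relaxed molecules of the two sides; the geometries come from B3LYP-D3(BJ)/def2-SVP and stay the same at both levels; electronic energies in the gas phase are used throughout. This step's reaction energy is -9.7 kcal/mol at B3LYP/def2-SVP and -3.5 kcal/mol at B3LYP-D3(BJ)/def2-SVP, a shift of +6.2 kcal/mol. Over 492 counted steps of this class, the median shift is +4.3 kcal/mol and eight of ten fall between +3.6 kcal/mol and +5.9 kcal/mol; among those counted, this step lies over that span. With a further step of this class in hand, the class's rule gives that step's reaction energy at B3LYP-D3(BJ)/def2-SVP as the one at B3LYP/def2-SVP plus 4.3 kcal/mol, usually to within 1.6 kcal/mol, that span's farthest reach from its median; what the margin covers is the shift's spread among the counted steps, not the error of either level. On this step: -9.7 kcal/mol plus 4.3 kcal/mol gives -5.4 kcal/mol; the calculation at B3LYP-D3(BJ)/def2-SVP has -3.5 kcal/mol; the difference, 1.9 kcal/mol, is outside the margin.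

How often such an estimate holds was counted on some computed cases of the class; for further cases it may hold less often.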